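The forecaster thought first of a ring closure in which an open four-carbon chain would fold until its two ends meet. What do the drawn structures themselves say? The reactant is `C/C(N)=C(C)\C=C/O`, and with labels the step reads `C[C:7](/[CH:3]=[CH:2]\O)=[C:9](/C)N>>C[C:7]1=[CH:3][C@H:2](O)[C@:9]1(C)N`. C9 carries an amino group and a methyl group, C7 carries a methyl group, C3 carries only hydrogen, and C2 carries the hydroxyl group. C9 is joined to C7, C7 to C3, and C3 to C2. C9-C2 forms, so a ring of four atoms closes. C9-C7 drops to a single bond. C7-C3 rises to a double bond. C2-C3 drops to a single bond. The product is `CC1=C[C@H](O)[C@]1(C)N`.

How high should the climb be? The forecaster reasoned that turning an open diene into a small ring would be the costly direction. It reasoned that the amino and hydroxyl groups on the two ends would steady the open chain through their lone pairs, and that this help would be given up in the ring. The forecaster expected the barrier to stand above that of an unsubstituted chain, with the methyl groups expected to add something on top.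

Where on the path should the saddle point lie? The forecaster argued that a closure costing energy should have a transition state resembling the ring. It expected the two ends to be close to each other there.

What has to be known to test this? The distance between the ends is one thing. At the saddle point the calculation gives a C9-C2 distance of 2.21 Å at the transition state, and the closed ring shows a C9-C2 distance of 1.60 Å at the product end of the path.

A distance alone does not say how much bond there is. A convention is needed: charges are IAO charges and bond orders are Wiberg bond orders in the IAO basis, at B3LYP-D3(BJ)/def2-SVP. The calculation then gives C9-C2 with a bond order of 0.44 at the transition state. Around the ring it finds C9-C7 with a bond order of 1.22, C7-C3 with a bond order of 1.55 and C2-C3 with a bond order of 1.31. On that scale, C9-C2 has covered 46% of the way to its product bond order. As for the course of events, along the path the bonds change in one stage.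

Does charge build up on the two ends? The calculation gives a charge of 0.10 e on C9 at the reactant end of the path and a charge of 0.11 e on C9 at the transition state. The other end shows a charge of 0.06 e on C2 at the reactant end of the path and a charge of 0.03 e on C2 at the transition state.

Now the energies, which need their own convention: unless something else is named, an energy here is an electronic energy at ωB97M-V/def2-TZVP on geometries from B3LYP-D3(BJ)/def2-SVP in the gas phase, and a barrier is counted from the minimum at the reactant end of the path. What does the ring cost against the open chain? The calculation gives a reaction energy of 10.2 kcal/mol in electronic energy between the minima at the two ends of the path at ωB97M-V/def2-TZVP//B3LYP-D3(BJ)/def2-SVP in the gas phase. And the climb itself? The calculation gives a 49.7 kcal/mol barrier in electronic energy above the minimum at the reactant end of the path at ωB97M-V/def2-TZVP//B3LYP-D3(BJ)/def2-SVP in the gas phase.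

The guesses can now be taken one at a time. On the distance between the ends: the blind forecast of 2.12 Å for C9-C2 at the transition state came out 0.09 Å too short, which counts as a hit. On the place of the saddle point along the path: the blind forecast that the transition state would be late does not hold: the saddle point is central. On the height of the climb: the blind forecast of 39.0 kcal/mol for the barrier in electronic energy above the minimum at the reactant end of the path at ωB97M-V/def2-TZVP//B3LYP-D3(BJ)/def2-SVP in the gas phase came out 10.7 kcal/mol too low.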